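Which groups sit on the reacting atoms? The drawing holds them: `C[CH:8](O[C:7](O)=[O:3])[C:6](=O)[OH:5]>>C[CH:8]1O[C:7]1(O)[OH:3].O=[C:6]=[O:5]`

In this step a carbon-carbon bond forms, a hydrogen-oxygen bond forms, a carbon-carbon bond breaks, a hydrogen-oxygen bond breaks, a carbon-oxygen single bond becomes a double bond and a carbon-oxygen double bond becomes a single bond; the steps of its class, steps that start from one molecule, taken from two public data sets and computed anew, all share this pattern of bonds between the same elements. In the steps of one class the same bonds change and the same ones share an atom; the members have at most 10 non-hydrogen atoms.

What is the reactant? It is one molecule, a propanoic acid with an oxygen substituent on the carbon next to its carboxyl group. C8 bears a methyl group, one hydrogen, the carboxyl carbon C6 and an ether oxygen. That oxygen links C8 to C7, the carbon of a second acid group, which also bears a hydroxyl group and the double-bonded O3. C6 bears a carbonyl oxygen and O5, and O5 bears the hydrogen H5.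

Which bonds change, and between which atoms? O5-H5 breaks and O3-H5 forms. C8-C6 breaks and C8-C7 forms as a new bond. C6-O5 rises to a double bond, and C7-O3 drops to a single bond. At the saddle point the reacting atoms C8, C7, O3, H5, O5 and C6 form a ring of six atoms.

What comes out? One product is carbon dioxide, made of C6, O5 and the carbonyl oxygen. The other holds a new three-membered ring of C8, C7 and the ether oxygen, with two hydroxyl groups on C7, and with the methyl group and one hydrogen on C8.

One level throughout, B3LYP-D3(BJ)/def2-SVP, gas phase, geometries and harmonic frequencies included; in this class one molecule passes through the saddle point; each barrier is taken from the minimum at the reactant end of the path. A barrier with zero-point energy is the electronic barrier plus the change in the energy that vibrations retain at absolute zero. With zero-point energy the barrier of this step reads 57.5 kcal/mol, in electronic energy 60.7 kcal/mol: they differ by the correction, -3.2 kcal/mol. Four in five of 162 counted steps of the class show a correction from -4.6 kcal/mol to -2.2 kcal/mol, median -3.3 kcal/mol; this step's correction lies inside that range. An estimate for a further step of the class: its electronic barrier with 3.3 kcal/mol taken off, give or take 1.3 kcal/mol; at least four counted steps in five bear that out. 60.7 kcal/mol less 3.3 kcal/mol leaves 57.4 kcal/mol; computed: 57.5 kcal/mol; the gap, 0.1 kcal/mol, lies inside the margin.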